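Structures as drawn: `[C@H]1(CCC[N:3]1CC)CC(=O)c1ccc(cc1)C#Cc1ccc(OC)cc1.[Br:5][CH2:6]C=C>>C=C[CH2:6][N@+:3]1(CC)CCC[C@H]1CC(=O)c1ccc(C#Cc2ccc(OC)cc2)cc1.[Br-:5]`. N3 is a ring nitrogen with three carbon neighbours: the ethyl group, a ring methylene and the ring carbon that bears the side chain. That chain runs through a methylene to a ketone, whose carbonyl carbon sits on an aryl ring. An alkyne links this ring to a second aryl ring with a methoxy group. C6 is a methylene carrying Br5 and a vinyl group. In the product N3 has four carbon neighbours and a positive charge, and Br5 stands alone as an anion. N3-C6 forms and C6-Br5 breaks.

The change drawn is a displacement of halide from an alkyl halide by a tertiary amine.

One saddle point, several numbers, so I want this straight for later. How high does the barrier lie? What happens to that figure when the kind of energy changes? And what happens when the zero moves?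

For these notes, the zero is the isolated molecules, with gas-phase electronic energy, where nothing else is named. Both energies and geometries stem from OrbMol v2 (a neural network potential).

This step has a barrier of 21.4 kcal/mol above the isolated molecules, in electronic energy. One starting conformer stands behind the barrier.

Now swap the kind of energy. Free energy here comes with low modes treated after Grimme: each vibration's entropy lies between that of a harmonic oscillator and that of a free rotor, nearer the rotor the softer the vibration, while zero-point energy and enthalpy stay harmonic. On the scale of free energy (Grimme's treatment of low modes, at 298 K and 1 atm), the barrier from the separate molecules stands 16.0 kcal/mol above its value in electronic energy. That puts the step at a barrier of 37.4 kcal/mol above the separate molecules, in free energy.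

Next question: where does the count begin? The two partners also form a minimum of their own on the reactant side, and that gives a second zero. The same saddle point then carries a barrier of 26.2 kcal/mol above the partners' complex, in electronic energy. The electronic barrier is 4.8 kcal/mol higher from the complex of both partners than from the separate molecules. With free energy on this second zero, the step shows a barrier of 29.1 kcal/mol above the partners' complex, in free energy. The potential aims to copy ωB97M-V in def2-TZVPD.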